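`c1ccc([N+:5](=[CH2:9])[O-:7])cc1.C1C[CH:1]=[CH:8]1>>c1ccc([N:5]2[CH2:9][C@H:8]3CC[C@H:1]3[O:7]2)cc1`

`COC(=O)C[N+:5](=[CH2:9])[O-:7].C1C[CH:1]=[CH:8]1>>COC(=O)C[N:5]1[CH2:9][C@H:8]2CC[C@H:1]2[O:7]1`

The pair shown is made of two reactions of a single class: each time, from left to right as drawn, a 1,3-dipolar cycloaddition of a nitrone to an alkene.

Both the phenyl member and the (methoxycarbonyl)methyl member start from the same alkene, cyclobutene, `[CH:1]1=[CH:8]CC1`, and the same working end on the other partner: a methylene carbon C9 double-bonded to a positively charged N5, which carries the negatively charged O7. The left-hand side of each reaction holds two separate molecules: `[CH2:9]=[N+:5]([O-:7])c1ccccc1` and cyclobutene for the phenyl member, `[CH2:9]=[N+:5]([O-:7])CC(=O)OC` and cyclobutene for the (methoxycarbonyl)methyl member. The right-hand side holds one molecule: `c1ccc([N:5]2[CH2:9][C@H:8]3CC[C@H:1]3[O:7]2)cc1` for the phenyl member, `COC(=O)C[N:5]1[CH2:9][C@H:8]2CC[C@H:1]2[O:7]1` for the (methoxycarbonyl)methyl member. The right-hand side has two bonds that the left-hand side lacks: C9-C8 and O7-C1 are new bonds. The C9-N5 double bond drops to a single bond, the C8-C1 double bond drops to a single bond, and the formal charges on N5 and O7 are gone. The product has a five-membered ring of N5, C9, C8, C1 and O7, fused to the four-membered ring at C8 and C1. The one group that changes is the substituent on N5. In the phenyl member it is a benzene ring bound through one ring carbon; in the (methoxycarbonyl)methyl member it is a methylene carrying a methyl ester. On both sides of each reaction it sits directly on N5, an atom whose bonds change.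

Lower means further towards the negative; at 1.0 kcal/mol or less apart, two reaction energies are too close to call; a reaction energy is, for both members, the difference between the separate, relaxed molecules of the two sides, left-hand side subtracted from right-hand side; the structures of reactants and products were optimised once, at B3LYP-D3(BJ)/def2-SVP, and their harmonic frequencies come from that level too; the reaction energies compared come from the single level B3LYP-D3(BJ)/def2-SVP, for the gas phase; each free energy is that of ideal gases at 1 atm and 298.15 K; two molecules end as one in both reactions: translation and rotation are given up for vibration, a loss of entropy that the free energy counts and the electronic energy does not. The reaction energies in electronic energy are -45.5 kcal/mol (the phenyl member) and -43.8 kcal/mol (the (methoxycarbonyl)methyl member); the phenyl member's reaction energy is the lower of the two, by 1.7 kcal/mol. The phenyl member's reaction energy in free energy amounts to -28.2 kcal/mol, the (methoxycarbonyl)methyl member's to -26.4 kcal/mol; the difference comes to 1.8 kcal/mol, and the lower value belongs to the phenyl member. Run the (methoxycarbonyl)methyl member's reaction forwards and the phenyl member's backwards, on paper: the energy of that exchange is the (methoxycarbonyl)methyl member's reaction energy less the phenyl member's. The step from electronic energy to free energy changes the reaction energy of the phenyl member by +17.3 kcal/mol and that of the (methoxycarbonyl)methyl member by +17.4 kcal/mol: the difference goes from +1.7 kcal/mol to +1.8 kcal/mol, a change of 0.1 kcal/mol. In this class, where 542 pairs of 654 reactions are counted, the median shift of a reaction energy is 17.4 kcal/mol in size, the median change of a difference 0.5 kcal/mol; eight in ten differences change by 1.0 kcal/mol or less; a lower member is named in electronic energy in 389 pairs; in free energy that member stays lower in 361, gives way in none, and the call is too close in 28; the pairs counted for the class include this pair. In the case of one more pair from this class, take the difference in free energy to be its value in electronic energy: within 1.0 kcal/mol of that value eight times out of ten; in 361 of the 389 ranked pairs the lower member stays the same; one reaction energy alone shifts by 17.4 kcal/mol in the median, at least double the 0.5 kcal/mol of a difference; what is measured is the change of the kind of energy, not the error of the harmonic treatment. This pair: a change of 0.1 kcal/mol in the difference, within the 1.0 kcal/mol that covers eight pairs in ten; the phenyl member stays the lower member, in electronic energy and in free energy.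

How often such an estimate holds was counted on some computed cases of the class; for further cases it may hold less often.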